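To the forecaster, the first thing in these structures was a sulfur end that should be soft, polarizable and poorly bonded. A terminus of that kind would let its molecule bend readily, and it should keep the cost of distortion down.

The step on the page is `COC(=O)c1cccc([C:7]#[N+:5][S-:9])c1.[CH2:2]=[CH2:8]>>COC(=O)c1cccc([C:7]2=[N:5][S:9][CH2:8][CH2:2]2)c1`. As drawn, from left to right, this step is a 1,3-dipolar cycloaddition of a nitrile sulfide to an alkene. Partner A is `COC(=O)c1cccc([C:7]#[N+:5][S-:9])c1`, which bears N5, C7 and S9, and partner B is `[CH2:2]=[CH2:8]`, which bears C2 and C8.

In partner A, C7 stands in a triple bond to N5, which carries a formal positive charge, and S9 carries a formal negative charge. C7 also bears a benzene ring with a methyl ester group in the meta position. Partner B is an alkene, with C2 and C8 joined by a double bond. Two bonds form, C7-C2 and S9-C8, and they join the two ends of partner A to the two ends of partner B. C2-C8 drops to a single bond, and C7-N5 drops to a double bond. No atom leaves, so the product holds every atom of both partners. The product carries a five-membered ring.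

The forecaster pictured partner A bending out of its linear shape with ease. The forecaster expected partner B to need only a slight pyramidalization. It inferred a figure for the barrier in electronic energy above the separated molecules from these two costs. The forecaster reasoned that carbon-carbon overlap was compact, so C7-C2 should be the shorter forming bond at the transition state. The forecaster expected S9-C8 to stay much longer, since the finished bond would itself be long and the diffuse sulfur lone pair would engage at larger separation. Both forming bonds should stay stretched well beyond their final lengths. The forecaster assumed a strongly exothermic reaction with a low barrier. It concluded that the transition state would lie early on the path.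

The structures alone give no energies, and the account now turns to the computed path. Turning to the calculation, barriers are counted from the separated molecules; unless something else is named they are given in electronic energy, in the gas phase, at ωB97M-V/def2-TZVP//B3LYP-D3(BJ)/def2-SVP. What do the two molecules offer each other? Partner A has the HOMO of partner A at -5.9 eV at B3LYP-D3(BJ)/def2-SVP and the LUMO of partner A at -2.2 eV at B3LYP-D3(BJ)/def2-SVP. Partner B has the HOMO of partner B at -7.5 eV at B3LYP-D3(BJ)/def2-SVP and the LUMO of partner B at 0.1 eV at B3LYP-D3(BJ)/def2-SVP. Of the two pairings, the gap from the HOMO of partner A to the LUMO of partner B at B3LYP-D3(BJ)/def2-SVP, 6.0 eV, is larger than the gap from the HOMO of partner B to the LUMO of partner A at B3LYP-D3(BJ)/def2-SVP, 5.3 eV.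

The path runs in one stage, over a saddle point with a single imaginary frequency of 322i cm-1. How high is that saddle point? The calculation gives a 7.7 kcal/mol barrier in electronic energy above the separated molecules at ωB97M-V/def2-TZVP//B3LYP-D3(BJ)/def2-SVP in the gas phase. The blind forecast of 9.0 kcal/mol for the barrier in electronic energy above the separated molecules at ωB97M-V/def2-TZVP//B3LYP-D3(BJ)/def2-SVP in the gas phase came out 1.3 kcal/mol too high, which counts as a hit. For the overall step there stands a reaction energy in electronic energy between the separate, relaxed molecules of the two sides at ωB97M-V/def2-TZVP//B3LYP-D3(BJ)/def2-SVP in the gas phase that comes to -54.3 kcal/mol.

And the forming bonds at the saddle point? On the carbon side the optimised structure has a C7-C2 distance of 2.28 Å at the transition state. The forecast of 2.25 Å for C7-C2 came out 0.03 Å too short, which counts as a hit. Then comes a C7-C2 distance of 1.53 Å at the product end of the path. On the sulfur side stands an S9-C8 distance of 2.76 Å at the transition state. The forecast of 2.55 Å for S9-C8 came out 0.21 Å too short. The ring closes this contact at an S9-C8 distance of 1.85 Å at the product end of the path. C7-C2 makes up 74% of the stretching of the two forming bonds in the imaginary mode, and S9-C8 makes up 26% of the stretching of the two forming bonds in the imaginary mode.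

The electrons come next, and the charges are IAO charges and the bond orders are of Wiberg's kind, in the IAO basis, at B3LYP-D3(BJ)/def2-SVP. In these terms, the bond order of C7-C2 at the transition state, 0.27, and that of S9-C8, 0.25, are about the same. The transition state also shows a C7-N5 bond order of 2.12 at the transition state and a C2-C8 bond order of 1.71.

What happens to the charges on the reacting atoms? C7 pairs 0.11 e on C7 at the reactant end of the path with 0.11 e on C7 at the transition state. S9 pairs -0.09 e on S9 at the reactant end of the path with 0.04 e on S9 at the transition state. C2 pairs -0.28 e on C2 at the reactant end of the path with -0.31 e on C2 at the transition state. C8 pairs -0.27 e on C8 at the reactant end of the path with -0.27 e on C8 at the transition state.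

How far has the step come at the saddle point? C7-C2 has made 27% of its change in bond order, and S9-C8 has made 26% of its change in bond order. On average the two forming bonds stand at 26% of their change in bond order. As for the position on the path, the blind forecast that the transition state would be early holds: the transition state is early.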